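`O=C1OC(c2ccccc2)=N[C@@H]1C[C:4](c1ccc(Cl)cc1)=[O:6].[RuH:3]1<-2<-3<-4<-5<-6(<-[cH]7[cH]2[cH]6[cH]5[cH]4[cH]73)<-[NH2:5]CC[N]1S(c1ccc(C)cc1)(=O)=O`

Our organic partner is a ketone: carbonyl carbon C4 holds O6, a chlorophenyl group and a methylene link to a five-membered oxazolone ring that bears a phenyl group, and in the drawing it sits as a separate molecule beside the ruthenium complex. We put the step on the board, a ketone meeting a ruthenium hydride: `O=C1OC(c2ccccc2)=N[C@@H]1C[C:4](c1ccc(Cl)cc1)=[O:6].[RuH:3]1<-2<-3<-4<-5<-6(<-[cH]7[cH]2[cH]6[cH]5[cH]4[cH]73)<-[NH2:5]CC[N]1S(c1ccc(C)cc1)(=O)=O>>O=C1OC(c2ccccc2)=N[C@@H]1C[C@H:4](c1ccc(Cl)cc1)[OH:6].[Ru:3]<-1<-2<-3<-4<-56([N](S(=O)(c7ccc(cc7)C)=O)CC[NH:5]6)<-[cH]6[cH]1[cH]2[cH]5[cH]3[cH]64`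

In kind, the step is a transfer of two hydrogens, one from ruthenium and one from nitrogen, to a carbonyl group. Do the partners stay together from beginning to end? The two drawn molecules make up a single complex at the start and at the end. A neural network potential named OrbMol v2 provided both energies and geometries. Now we read the metal. The ligands of Ru3 at the start include benzene and a tosylated ethylenediamine. Ru3 also holds H3 directly, and the amine nitrogen N5, bonded to Ru3, carries H5 along with one further hydrogen. In the drawing C4-H3 and O6-H5 form while Ru3-H3 and N5-H5 break. The end drawing holds an alcohol at C4, N5 keeps its other hydrogen, and Ru3 stays bonded to both nitrogens of the diamine. The ring carbon that carries the methylene is a stereocentre in both drawings, and C4 becomes one in the end form.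

The drawing leaves several things open, and we write them up as questions. Which face of the carbonyl meets the metal? The aromatic ring on C4 points away from the ring ligand of Ru3, and the opposite arrangement was not computed. Do the two hydrogens travel in one passage, or does something sit between? The path runs through to the alcohol, and it is less sure that no ion pair, with the hydride alone moved, lies on the way behind a saddle point of its own.

We walk the points in order: the first minimum, the transition state, the second minimum. No bond lengths are given for the start and the end, as too few were checked. Which hydrogen leads at the top of the pass, and how far has each travelled? At the saddle point C4-H3 reads 1.24 Å, and Ru3-H3 is 1.92 Å at the saddle point. O6-H5 stands at 1.43 Å in the transition structure, and N5-H5 is 1.12 Å at the saddle point. At the transition state the hydride lies nearer to carbon than to the metal but still bridges both, and the proton is on the move. At the transition state O6-C4 reads 1.32 Å, and at the saddle point Ru3-N5 comes to 2.09 Å. The angle Ru3-H3-C4 is 143° at the transition state, and at the transition state the angle N5-H5-O6 comes to 160°.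

What does the passage cost, and where does it leave the end form against the start? OrbMol v2 approximates ωB97M-V/def2-TZVPD; a small network trained at that level on similar steps corrected its electronic energies. Zero-point energy is missing from the electronic energies, and a hydrogen moves in this step. The measure is gas-phase electronic energy, from the starting form. The pair crosses a 13.1 kcal/mol barrier. One arrangement and conformer of the partners was followed, and a lower one is not ruled out. The end minus the start comes to 0.0 kcal/mol, and the two count as level.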